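What has to be known at the outset is where the frontier orbitals of the two molecules lie. Partner A is `[CH:9]#[C:8]CC(=O)OCC`, which bears C8 and C9, and partner B is `C[S:1][OH:6]`, which bears S1, H6 and O6. For partner A the calculation has the HOMO of partner A at -7.3 eV at B3LYP-D3(BJ)/def2-SVP and the LUMO of partner A at 0.0 eV at B3LYP-D3(BJ)/def2-SVP. Partner B has the HOMO of partner B at -6.1 eV at B3LYP-D3(BJ)/def2-SVP and the LUMO of partner B at -0.1 eV at B3LYP-D3(BJ)/def2-SVP. Which pairing of an occupied with an empty orbital lies closer? The gap from the HOMO of partner A to the LUMO of partner B at B3LYP-D3(BJ)/def2-SVP, 7.2 eV, is larger than the gap from the HOMO of partner B to the LUMO of partner A at B3LYP-D3(BJ)/def2-SVP, 6.1 eV.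

Orbital energies of separate molecules say nothing yet about the bonds, and those have to be read from the drawing. The step is `CCOC(=O)C[C:8]#[CH:9].C[S:1][OH:6]>>CCOC(=O)C[C:8](=[CH2:9])[S@:1](C)=[O:6]`. The step drawn here, read from left to right, is a syn addition of a sulfenic acid to an alkyne over five centres, giving the vinyl sulfoxide.

What must change? Two bonds form, C9-H6 and C8-S1, and one breaks, O6-H6. C9-C8 drops to a double bond, and S1-O6 rises to a double bond. C8 bears the methylene group that leads to the ester group, and C9 carries its own hydrogen. S1 keeps its methyl group, and O6 stays on S1. That leaves several things to establish. How long are the three bonds at the saddle point? How far has each one come? Do the two bonds to H6 change in step? Which partner gives up electrons, and what does the distortion cost?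

Take the geometry. The optimised structure, with a single imaginary frequency of 738i cm-1, has lengths of 1.47 Å for C9-H6 and 2.38 Å for C8-S1 and 1.14 Å for O6-H6 at the transition state. For comparison, the ends of the path have O6-H6 measuring 0.98 Å at the reactant end of the path, then C9-H6 measuring 1.09 Å at the product end of the path and C8-S1 measuring 1.84 Å.

Lengths are one measure; what do the bond orders say? By bond order is meant the Wiberg bond order in the IAO basis, by charge the IAO charge, at B3LYP-D3(BJ)/def2-SVP. In the calculation, C9-H6 stands at 35% of its change in bond order at the transition state, while C8-S1 stands at 45% of its change in bond order. For the bond being broken, O6-H6 stands at 36% of its change in bond order. Where does that put the saddle point between the two ends? The three forming and breaking bonds have made 39% of their change in bond order on average, and this is an early transition state.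

What of the two bonds to H6? Along the path O6-H6 and C9-H6 change together, and O6-H6 and C9-H6 are about equally far along at the transition state. Is there any intermediate to look for? The path runs in one stage.

Which way has electron density moved by this point? Partner B has given up 0.18 e of charge at the transition state, and partner A has taken up 0.18 e of charge at the transition state.

Now the energies. Energies are given in electronic energy at ωB97M-V/def2-TZVP//B3LYP-D3(BJ)/def2-SVP in the gas phase and a barrier is counted from the complex of the two partners, unless something else is named. What does it cost to bend each partner into shape? The electronic distortion energy of partner A at B3LYP-D3(BJ)/def2-SVP in the gas phase, 20.9 kcal/mol, is larger than that of partner B, 17.1 kcal/mol. Against that distortion stands an electronic interaction energy of -34.2 kcal/mol between the two distorted partners at the transition state at B3LYP-D3(BJ)/def2-SVP in the gas phase.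

How high, then, is the step itself? The computed answer is an 18.1 kcal/mol barrier at ωB97M-V/def2-TZVP//B3LYP-D3(BJ)/def2-SVP in the gas phase, in electronic energy, above the complex of the two partners. And where does the step end? The path closes with a reaction energy of -25.3 kcal/mol at ωB97M-V/def2-TZVP//B3LYP-D3(BJ)/def2-SVP in the gas phase, in electronic energy, between the minima at the two ends of the path.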